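The question is what the step `C[C:1]([CH3:10])=[C:8](C)[N-:3][N+:5]#[C:7]c1cccc([N+](=O)[O-])c1>>C[C:1](=[CH2:10])/[C:8](C)=[N:3]\[N:5]=[CH:7]\c1cccc([N+](=O)[O-])c1` does to its bonds and where it stands within its class. H10 is drawn on C10, a methyl carbon bonded to C1. C1 also bears a second methyl group and is double-bonded to C8, and C8 bears a methyl group of its own as well as N3. N3 carries a formal negative charge and is bonded to N5, which carries a formal positive charge and is triple-bonded to C7. C7, the other reacting carbon, bears a phenyl ring with a nitro group meta to C7, and it has no hydrogen in the reactant. The path from C10 to C7 runs through C1, C8, N3 and N5, six atoms in all.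

As drawn, from left to right, this step is a [1,6] shift of hydrogen from a methyl group, cis to the dipole on the far carbon of the vinyl group, to the nitrile carbon of an N-vinyl nitrile imine, giving an azine. This shift is one of two rival steps of this nitrile imine, and this calculation does not show it to beat the other, ring closure to a 4H-pyrazole.

The reactant is the nitrile imine `C[C:1]([CH3:10])=[C:8](C)[N-:3][N+:5]#[C:7]c1cccc([N+](=O)[O-])c1`, and the product is the azine `[CH2:10]=[C:1](C)/[C:8](C)=[N:3]\[N:5]=[CH:7]\c1cccc([N+](=O)[O-])c1`, in which N3 and N5 carry no formal charge. The new bond on the product side is H10-C7, and the bond that is gone is H10-C10. H10 passes from C10 to C7, and C7 then bears the former H10, N5 and the aryl ring. C10 keeps two hydrogens as a methylene end, and C10-C1 rises to a double bond. C1-C8 drops to a single bond. C8-N3 rises to a double bond. N5-C7, drawn triple in the reactant, is drawn double in the product.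

The comparison is of electronic energies in the gas phase; reaction energies are differences between the reactant and the product, each at its lowest located minimum; one set of geometries, optimised at B3LYP-D3(BJ)/def2-SVP, serves both levels. At B3LYP-D3(BJ)/def2-SVP this step's reaction energy is -21.9 kcal/mol; at ωB97M-V/def2-TZVP it is -31.3 kcal/mol: the reaction energy shifts by -9.4 kcal/mol. Over 99 counted steps of this class, shifts run from -8.6 kcal/mol to -5.9 kcal/mol in eight cases of ten, with a median of -7.2 kcal/mol; among those counted, this step lies under that span. On a further step of the class, the reaction energy at ωB97M-V/def2-TZVP is estimated as the one at B3LYP-D3(BJ)/def2-SVP less 7.2 kcal/mol, allowing 1.4 kcal/mol (how far that span reaches from its median); that margin is on the change of level alone. Applied to this step, the rule turns -21.9 kcal/mol into -29.1 kcal/mol (less 7.2 kcal/mol), against -31.3 kcal/mol at ωB97M-V/def2-TZVP, a gap of 2.2 kcal/mol, outside the margin; taken over unchanged, the value at B3LYP-D3(BJ)/def2-SVP would lie 9.4 kcal/mol from the one at ωB97M-V/def2-TZVP.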